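A: In `C=[CH:6][C@@H:3](O)[C@H:8](N)[CH:5]=O>>N/[CH:8]=[CH:3]/O.C=[CH:6][CH:5]=O` one bond forms and two break: C5-C6 forms, C3-C6 breaks, C8-C5 breaks. In `C=[CH:10][N:7](C)[C:1](C)(N)[NH2:11]>>[H]/[N:11]=[C:1](/C)N.C=[C:10]=[N:7]C.[H][H]` one bond forms and three break: H11-H10 forms, C10-H10 breaks, C1-N7 breaks, N11-H11 breaks.

B: Describe the groups on C3 and C8 in the starting molecule.

A: The first reaction starts from `C=[CH:6][C@@H:3](O)[C@H:8](N)[CH:5]=O`, an open chain of five carbons. C3 bears a hydroxyl group and the vinyl group, whose inner carbon is C6. Its neighbour C8 bears an amino group and the formyl group, whose carbon is C5. The vinyl group and the formyl group thus stand on adjacent carbons.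

B: Then C6 and C5 leave their carbons and join each other.

A: C6 lets go of C3, C5 lets go of C8, and the two departing carbons are joined in `C=[CH:6][CH:5]=O`, a vinyl group bonded directly to an aldehyde carbon. What stays is the pair C3 and C8 with the hydroxyl and amino groups still in place. C3-C8 rises to a double bond, giving `N/[CH:8]=[CH:3]/O`. The reacting atoms C3, C6, C5 and C8 form a ring of four at the saddle point. Every hydrogen keeps the atom it started on.

B: Now the groups on N7 and C1 in the second reaction.

A: Its reactant `C=[CH:10][N:7](C)[C:1](C)(N)[NH2:11]` has N7 as a tertiary nitrogen with three carbon neighbours: a methyl group, the vinyl carbon C10, which carries H10, and C1. C1 is a saturated carbon with four substituents: a methyl group, N7, an amino group that stays untouched, and the amino nitrogen N11, one of whose hydrogens is H11.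

B: Trace the ring from H10 round to H11.

A: H10, C10, N7, C1, N11, H11: six reacting atoms in a ring at the saddle point. H10 and H11 leave their heavy atoms and pair up as `[H][H]`. C1-N7 breaks and separates two fragments. On one side N7-C10 rises to a double bond, which puts two double bonds on C10 in `C=[C:10]=[N:7]C`. On the other side C1-N11 rises to a double bond, and `[H]/[N:11]=[C:1](/C)N` keeps the methyl group and the untouched amino group on C1.

B: Count the bonds to hydrogen in each reactant.

A: In the first reaction's reactant: three on the vinyl group, one each on C3, C8 and C5, one on the hydroxyl oxygen, two on the amino nitrogen, nine altogether. In the second reaction's reactant: three on the vinyl group, three on each of the two methyl groups, two on each amino nitrogen, thirteen altogether.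

B: Set the two side by side, group by group.

A: Both reactants are open chains with a vinyl group and an amino group, and in both a saturated carbon ends up in a new double bond. The first reaction reshuffles only carbon-carbon bonds and gives two fragments. The second reaction cuts a carbon-nitrogen bond, a carbon-hydrogen bond and a nitrogen-hydrogen bond, makes a hydrogen-hydrogen bond, and gives three fragments. Oxygen appears only in the first reaction, and the ring of reacting atoms has four members there and six in the second reaction. In terms of what goes in and what comes out, one or more of the bonds that form or break in the second reaction end at a hydrogen atom, in the first reaction none does; both start from one molecule and end as more than one.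

B: Keep the hydrogens H10 and H11 in view from here on.

A: The level is ωB97M-V/def2-TZVP on geometries from B3LYP-D3(BJ)/def2-SVP in the gas phase throughout; each barrier is counted from the minimum at the reactant end of the path. Zero-point and thermal terms come from a frequency calculation at B3LYP-D3(BJ)/def2-SVP, at 298.15 K. For the first reaction, in kcal/mol: 73.6 in electronic energy, 71.9 with zero-point energy, 71.4 as an enthalpy, 72.8 as a free energy (harmonic, 1 atm), 72.7 as a free energy (low modes after Grimme, 1 M). From electronic energy to free energy, the second reaction's barrier in kcal/mol reads 74.6 (electronic energy), 66.3 (zero-point energy added), 67.0 (enthalpy), 64.6 (free energy, harmonic, 1 atm), 65.1 (free energy, low modes after Grimme, 1 M).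

B: Both reactants enter alone, each with its vinyl group still attached.

A: Moving the standard state from 1 atm to 1 M leaves both free-energy barriers as they are: in each reaction one species goes in and one saddle point comes out. What is left of the last step once the standard state is set aside, -0.1 in the first reaction and +0.5 kcal/mol in the second, is the low modes' treatment after Grimme.

B: Back to the bonds to hydrogen on the two chains.

A: For the ring of four carbons and the ring with two hydrogens in it, adding zero-point energy moves the second reaction's barrier by -8.3 and the first reaction's by -1.7 kcal/mol: the second reaction's step is the lower by 6.6 kcal/mol. Against the count of bonds to hydrogen taken off the drawings, above 2,500 cm-1 the first reaction has nine modes in the reactant and nine at the saddle point, the second thirteen and eleven; in both the first count equals the number of bonds to hydrogen atoms.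

B: C10-H10 and N11-H11 break, two bonds to hydrogen.

A: Dividing each molecule's motions at the same line, the modes above 2,500 cm-1 move the first reaction's barrier by -0.2 and the second's by -9.9 kcal/mol: the second reaction's part is the lower by 9.7 kcal/mol; all other modes together move the first's by -1.5 and the second's by +1.6 kcal/mol. In the present pair the zero-point step is the lower where a hydrogen is among the atoms whose bonds form or break, as in 78 of 100 pairs of this kind. The modes above 2,500 cm-1 are the stretches of the bonds to hydrogen; in the second reaction the two bonds to hydrogen that break have no such stretch at the saddle point, and these stretches' zero-point energy comes off the barrier.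

B: Now place the ring C3, C6, C5, C8 beside other rings of four.

A: Beside them, the first reaction's zero-point step, -1.7 kcal/mol, lies between the first and the last tenth of the 2,894 reactions from one molecule with no hydrogen among the atoms whose bonds form or break, whose changing bonds close a ring of four: median -1.9, first and last tenth -3.3 and -0.8 kcal/mol. For the ring of six with its two hydrogens, -8.3 kcal/mol is the second reaction's zero-point step; the 1,084 reactions from one molecule with a hydrogen among the atoms whose bonds form or break, whose changing bonds close a ring of six, have a median of -3.9, with the first tenth at -5.4 and the last at -2.1 kcal/mol: it lies below the first.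

B: End with both chains, the one with the hydroxyl group and the one with three nitrogens.

A: Between the two fragmentations, in electronic energy the two barriers lie within 1.0 kcal/mol of each other; in free energy (low modes after Grimme, 1 M) the first reaction's is the higher by 7.6 kcal/mol.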